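`COC(=O)OC(C)(C)[C:3]#[CH:9].C[S:2][OH:4]`

The bonds to be made are C3-H4 and C9-S2, and the bond to be broken is O4-H4: `COC(=O)OC(C)(C)[C:3]#[CH:9].C[S:2][OH:4]>>COC(=O)OC(C)(C)/[CH:3]=[CH:9]/[S@:2](C)=[O:4]`.

The two partners are the alkyne `[CH:9]#[C:3]C(C)(C)OC(=O)OC` and the sulfenic acid `C[S:2][OH:4]`. In the alkyne, C3 carries a carbon with two methyl groups and the carbonate oxygen, and C9 is the terminal carbon with its own hydrogen. In the acid, S2 carries a methyl group and O4, and O4 carries H4. On the right of the arrow, the former H4 stands on C3 and S2 stands on C9. Each carbon of the alkyne has thus taken one new partner. C3 keeps its substituted carbon, C9 keeps its hydrogen, and S2 keeps its methyl group. O4 stays on S2, now doubly bonded to it. C3 and C9 are joined by a double bond on the right and by a triple bond on the left.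

The step drawn here, read from left to right, is a syn addition of a sulfenic acid to an alkyne over five centres, giving the vinyl sulfoxide.

Three things stay open: where the transition state lies, how high it stands, and how the changing bonds move relative to one another. Energies are given in electronic energy at B3LYP-D3(BJ)/def2-SVP in the gas phase, unless something else is named, and a barrier is counted from the complex of the two partners. By bond order is meant the Wiberg bond order in the IAO basis. The path runs in one stage.

Where along the path does the transition state lie? 49% of the stretch of the path in which the bonds change lies before the transition state. Judged by how far the bond changes have come, the transition state is early.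

How do the atoms H4, O4, S2, C9 and C3 stand at that place, and what energy goes with it? The point at 49% of the stretch of the path in which the bonds change has an electronic energy at B3LYP-D3(BJ)/def2-SVP in the gas phase of 16.4 kcal/mol above the complex of the two partners, with 1.49 Å for C3-H4 (bond order 0.32), 2.30 Å for C9-S2 (0.44), 1.13 Å for O4-H4 (0.55).

What barrier comes with this transition state? The climb comes out as a barrier in electronic energy above the complex of the two partners at B3LYP-D3(BJ)/def2-SVP in the gas phase that comes to 16.4 kcal/mol. Beside it stands a barrier in electronic energy above the complex of the two partners at ωB97M-V/def2-TZVP//B3LYP-D3(BJ)/def2-SVP in the gas phase that comes to 18.6 kcal/mol.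

Does H4 leave O4 and reach C3 one after the other, or as a single movement? Along the path O4-H4 and C3-H4 change together. C3-H4 has made half of its change by 52% of the stretch of the path in which the bonds change, and O4-H4 has made half of its change by 52% of that stretch. At the transition state, O4-H4 and C3-H4 are about equally far along.

Which of the two new bonds has come further at the transition state? C9-S2 is further along than C3-H4 at the transition state.

Beyond the transition state, the atoms to watch are again H4, between C3 and O4, and S2, on C9. The point at 98% of the stretch of the path in which the bonds change has an electronic energy at B3LYP-D3(BJ)/def2-SVP in the gas phase of 8.8 kcal/mol below the complex of the two partners, with 1.10 Å for C3-H4 (bond order 0.85), 1.87 Å for C9-S2 (0.82), 1.88 Å for O4-H4 (0.06). From the point at 98% of that stretch the energy has 7.6 kcal/mol yet to fall to the minimum at the product end of the path. The step has a -16.4 kcal/mol reaction energy in electronic energy between the minima at the two ends of the path at B3LYP-D3(BJ)/def2-SVP in the gas phase. Oxidised sulfur needs a larger basis than def2-SVP. With the geometries unchanged, a better level, ωB97M-V/def2-TZVP, gives this step a reaction energy of -25.2 kcal/mol.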